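`C[C@:3]1(c2ccccn2)[CH2:5][C:7](=O)[O:6]1`

Look at C3 in `C[C@:3]1(c2ccccn2)[CH2:5][C:7](=O)[O:6]1>>C[C:3](c1ccccn1)=[CH2:5].O=[C:7]=[O:6]`: it carries a methyl group and a pyridine ring, joined through the ring carbon next to the nitrogen, and its two remaining bonds go to C5 and O6. The step drawn here, read from left to right, is a loss of carbon dioxide from a beta-lactone ([2+2] cycloreversion to an alkene). What does the reactant look like? You have a four-membered ring of C3, C5, C7 and O6. C7 is the carbonyl carbon, with its second oxygen outside the ring; C5 is a methylene group between C3 and C7; and C3 is a stereocentre as drawn. What stands on the right? You find two separate molecules. One is `[CH2:5]=[C:3](C)c1ccccn1`, an alkene with C3 at its substituted end and C5 as its methylene end, and C3 is no stereocentre here. The other is `O=[C:7]=[O:6]`, carbon dioxide, made of C7, O6 and the carbonyl oxygen. Which bonds are gone? C5-C7 breaks, between the methylene carbon and the carbonyl carbon, and C3-O6 breaks, between the substituted carbon and the ring oxygen. And what is new? C3-C5 rises to a double bond, and O6-C7 rises to a double bond. Only the level of the energy changes: the geometries are those of B3LYP-D3(BJ)/def2-SVP; a reaction energy is the difference between the separate, relaxed molecules of the two sides; the comparison is of electronic energies in the gas phase. At M06-2X/def2-TZVP this step's reaction energy is -8.3 kcal/mol; at ωB97M-V/def2-TZVP it is -6.0 kcal/mol; the shift is +2.3 kcal/mol. In this class, with 172 steps counted, the median shift is +1.9 kcal/mol, with eight of ten between +1.2 kcal/mol and +2.3 kcal/mol; this step, one of those counted, lies at the upper end of that span. On a further step of the class, the class's rule gives its reaction energy at ωB97M-V/def2-TZVP as the one at M06-2X/def2-TZVP plus 1.9 kcal/mol; the margin is 0.7 kcal/mol, as far as that span reaches from the median; that margin is on the change of level alone. Applied to this step, the rule turns -8.3 kcal/mol into -6.4 kcal/mol (plus 1.9 kcal/mol); the calculation at ωB97M-V/def2-TZVP has -6.0 kcal/mol, 0.4 kcal/mol away, inside the margin.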